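`CC([C:4](O)=[O:5])[CH2:9][CH:2](C)[OH:1]`

Opening step, the bonds that change: in step 1 C9-C4 and O5-Ha form and C2-C9 and O1-Ha break. The reactant is `CC(O)CC(C)C(=O)O`, labelled `C[CH:2]([OH:1])[CH2:9][CH:8](C)[C:4](O)=[O:5]`. Reading the carbon skeleton: the acid carbon C4, with its carbonyl oxygen O5, hangs on C8, the carbon with the methyl branch. C8 is bonded to the methylene C9. C9 is bonded to C2, the carbinol carbon, which has a methyl group of its own and the hydroxyl oxygen O1 with Ha on it. The atoms that take part are C9, C4, O5, Ha, O1 and C2. At the saddle point the reacting atoms form a ring of six.

What does that leave behind? Two molecules, `CC=O` and `CC1CC1(O)O`, labelled `C[CH:2]=[O:1]` and `C[CH:8]1[C:4](O)([OH:5])[CH2:9]1`. The small one holds C2 and O1 but neither C9 nor Ha, and its carbon-oxygen bond is drawn double. It is an aldehyde, with the methyl group on C2. In the other molecule C9 is bonded to C4. Both of these carbons also have a bond to C8, in the reactant and here. A ring of three carbons has closed. O5, drawn as the carbonyl oxygen in the reactant, carries Ha in the product, and C4 bears two hydroxyl groups. The methyl branch stays on C8.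

How high is the saddle point between these two pictures?

All energies here are electronic energies, without zero-point or thermal corrections, at B3LYP-D3/TZVP in the gas phase; a barrier counts from the side before its step, each molecule optimised on its own. The RGD1 data set reports no path followed from any of these saddle points at a DFT level: it tied each to its reaction by a trained classifier; the energies, at B3LYP-D3/TZVP, are the set's; the bond orders and charges, at B3LYP-D3(BJ)/def2-SVP on its geometries, are ours.

The climb comes out as a barrier of 66.8 kcal/mol for step 1. The aldehyde and the ring diol come with a reaction energy of 48.2 kcal/mol for step 1.

What does the ring of six look like at the saddle point? The optimised structure has C9-C4 at 1.90 Å and O5-Ha at 1.11 Å and C2-C9 at 2.24 Å and O1-Ha at 1.31 Å at the saddle point of step 1. Charges are IAO charges and bond orders are Wiberg bond orders in the IAO basis, at B3LYP-D3(BJ)/def2-SVP on the data set's geometries. The two forming bonds show a C9-C4 bond order of 0.46 at the saddle point of step 1 and an O5-Ha bond order of 0.53. The two breaking bonds show a C2-C9 bond order of 0.38 and an O1-Ha bond order of 0.34. The two carbon-oxygen bonds in the ring of six come with a C2-O1 bond order of 1.44 and a C4-O5 bond order of 1.25.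

Now I stand at the aldehyde plus the ring diol. What are the two ways out of here? From the products of step 1 the way back is lower than the way on: 18.5 kcal/mol back over step 1's saddle point, 21.1 kcal/mol on over step 2's.

An atom keeps its label through the whole chain. Among like atoms of a molecule, which one carries a label on is our convention, no finding.

Second step, the bonds that change: in step 2 C2-C8 and O1-Ha form and C8-C4 and O5-Ha break. In the ring diol C4 has two ring bonds, one to C9 and one to C8. This step opens the ring at the bond to C8, and C8 takes up the aldehyde carbon C2. One hydroxyl group on C4, the one with O5, gives up Ha to the aldehyde oxygen O1. The reacting atoms here are C2, O1, Ha, O5, C4 and C8, a ring of six at the saddle point.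

The product is one molecule, `CC(O)C(C)CC(=O)O`, labelled `C[CH:2]([OH:1])[CH:8](C)[CH2:9][C:4](O)=[O:5]`. Reading it off: C2 is a carbinol carbon, O1 bears Ha, and C2 is bonded to C8. C8 keeps its methyl group and its bond to C9. C9 is the methylene beside the acid carbon C4, and O5 is drawn as the carbonyl oxygen. There is no ring in this structure.

For this step the calculation finds a barrier of 21.1 kcal/mol for step 2. The open acid comes with a reaction energy of -49.3 kcal/mol for step 2. The way back has a reverse barrier of 70.5 kcal/mol for step 2.

The geometry at this saddle point: C2-C8 at 2.35 Å and O1-Ha at 1.32 Å and C8-C4 at 1.96 Å and O5-Ha at 1.11 Å at the saddle point of step 2. The forming bonds show a C2-C8 bond order of 0.34 and an O1-Ha bond order of 0.33. The breaking bonds show a C8-C4 bond order of 0.44 and an O5-Ha bond order of 0.53. The two carbon-oxygen bonds come with a C4-O5 bond order of 1.25 and a C2-O1 bond order of 1.46.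

From the first structure to the last, by the labels: C9-C4 and C2-C8 are there at the end and were not at the start; C2-C9 and C8-C4 were there at the start and are not at the end; O5-Ha forms and breaks again on the way; O1-Ha breaks and forms again on the way.

In words, without labels: the two hydroxy acids are isomers. In the one I began with, the methyl branch stands beside the acid group and the methylene beside the carbinol carbon. In the one I have now, the methyl branch stands beside the carbinol carbon and the methylene beside the acid group.

Now the energies of the chain as a whole.

Each step is an entry of its own in the data set; we have joined them: one entry's product side is the next entry's reactant side, and its energies in the two entries agree within 0.05 kcal/mol. Whether a molecule would take this road, the numbers do not say.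

How is the height of the second saddle point made up? The products of step 1 lie 48.2 kcal/mol above the starting molecule; step 2's barrier is 21.1 kcal/mol; so its saddle point lies 69.3 kcal/mol above the starting molecule. Which point tops the chain? The highest point of this chain is the saddle point of step 2, 69.3 kcal/mol above the starting molecule. Is there one step to single out? The largest barrier is step 1's, 66.8 kcal/mol; the largest rise, 69.3 kcal/mol, runs from the starting molecule to step 2's saddle point: judged by electronic energy, no step of this chain is called the slowest. Open questions for myself: is there some other road between these two acids, and how high does it lie? Does any molecule use this one? Where the two steps leave me: this chain ends 1.1 kcal/mol below the starting molecule.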